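`C[C@H:7]1[C:9](=O)[CH:8]=[C:2]1c1cccc(C(F)(F)F)c1`

C9-C7 is the bond that has to break in `C[C@H:7]1[C:9](=O)[CH:8]=[C:2]1c1cccc(C(F)(F)F)c1>>C/[CH:7]=[C:2](\c1cccc(C(F)(F)F)c1)[CH:8]=[C:9]=O`; C2-C7 and C9-C8 each rise to a double bond, and C8-C2 drops to a single bond. The step drawn here, read from left to right, is an electrocyclic ring opening of a cyclobutenone to a vinylketene.

The reactant is a four-membered ring ketone with one carbon-carbon double bond inside the ring. C9 carries the carbonyl oxygen and is bonded to C7 and C8. C8 bears one hydrogen and is joined to C2 by the ring double bond. C2 bears the aryl group, a benzene ring with a trifluoromethyl group meta to the point of attachment, and is also bonded to C7. C7 bears a methyl group and one hydrogen, and it is the one stereocentre of the reactant.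

The product is an isomer of the reactant, neutral as drawn, and its one ring is the aryl ring. Its carbon chain runs from the methyl group through C7, C2 and C8 to C9. C7 and C2 are the two ends of an alkene, drawn with the methyl group on the same side as the aryl group and with C8 on the opposite side. C7 is no longer a stereocentre. C9 stands between C8 and the oxygen, with a double bond to each, and this is the ketene end of the chain. No new bond joins atoms that were apart in the reactant.

One set of geometries, optimised at B3LYP-D3(BJ)/def2-SVP, serves both levels; electronic energies in the gas phase are used throughout; each reaction energy is taken between the reactant and the product, each at its lowest located minimum. From B3LYP-D3(BJ)/def2-SVP to B3LYP-D3(BJ)/def2-TZVP this step's reaction energy goes from 0.1 kcal/mol to -2.2 kcal/mol: a shift of -2.3 kcal/mol; the two levels give the reaction energy opposite signs. Over 919 counted steps of this class, the shift has a median of -1.8 kcal/mol, eight of ten from -2.9 kcal/mol to -0.7 kcal/mol; this step, one of those counted, lies inside that span. With a further step of this class in hand, the class's rule gives that step's reaction energy at B3LYP-D3(BJ)/def2-TZVP as the one at B3LYP-D3(BJ)/def2-SVP less 1.8 kcal/mol; 1.1 kcal/mol is the margin, that span's farthest reach from its median; it is the shift's spread that the margin measures: how near either level comes to the true value is another matter. Applied to this step, the rule turns 0.1 kcal/mol into -1.7 kcal/mol (less 1.8 kcal/mol); the calculation at B3LYP-D3(BJ)/def2-TZVP has -2.2 kcal/mol; the two values lie 0.5 kcal/mol apart, inside the margin.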